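`Fc1cccc([C@H:1]([CH:7]=[CH2:8])[O:6][C:5]#[N:2])c1`

N2-C8 has to be made and O6-C1 has to be broken in `Fc1cccc([C@H:1]([CH:7]=[CH2:8])[O:6][C:5]#[N:2])c1>>Fc1cccc(/[CH:1]=[CH:7]\[CH2:8][N:2]=[C:5]=[O:6])c1`. As drawn, from left to right, this step is a [3,3]-sigmatropic rearrangement of an allylic cyanate or thiocyanate to an isocyanate or isothiocyanate.

C1 is the stereocentre of the reactant, drawn with one configuration, and it carries four different things: a hydrogen, a benzene ring, the vinyl group through C7, and O6. The benzene ring has a fluorine meta to the ring carbon attached to C1. O6 links C1 to C5, and C5 is the carbon of the cyano group, triple-bonded to N2, the open end of that arm. The reactant is a secondary allylic cyanate. On the other arm, C7 carries one hydrogen and is double-bonded to C8, a methylene end with two hydrogens. N2 and C8 are the two chain ends that have to meet. At the saddle point the reacting atoms C1, C7, C8, N2, C5 and O6 form a ring of six atoms.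

Across the step, C5-O6 rises to a double bond and N2-C5 drops from a triple to a double bond. C1-C7 rises to a double bond, and C7-C8 drops to a single bond. The product `[O:6]=[C:5]=[N:2][CH2:8]/[CH:7]=[CH:1]\c1cccc(F)c1` is an isocyanate: N2 now bears C8 and a double bond to C5, C5 has double bonds to N2 and O6, and O6 is the terminal atom. C1 has lost its stereocentre and now carries its hydrogen and the benzene ring beside the new double bond, which is drawn cis, with the benzene ring and C8 on the same side.

Both barriers are electronic energies in the gas phase, counted from the reactant at its lowest located minimum, on geometries from B3LYP-D3(BJ)/def2-SVP. This step's barrier is 14.9 kcal/mol at B3LYP/def2-SVP and 12.3 kcal/mol at B3LYP-D3(BJ)/def2-SVP: it moves by -2.6 kcal/mol. In its class, 165 steps computed alike, the same change comes to -1.8 kcal/mol in the median and to between -2.7 kcal/mol and -0.8 kcal/mol in eight of ten: this step lies inside that span. A next step of this class computed alike: its barrier at B3LYP/def2-SVP plus the class's median, give or take 1.0 kcal/mol, is what to expect at B3LYP-D3(BJ)/def2-SVP: it held in eight of ten or more of these steps. For this step the sum is 13.1 kcal/mol and the barrier at B3LYP-D3(BJ)/def2-SVP 12.3 kcal/mol: 0.8 kcal/mol apart, within the allowance; with nothing added the two barriers lie 2.6 kcal/mol apart; this step is itself among the 165 steps counted.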